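I look at the drawn structures before anything else. One reaction is `C=CC[N+:2](=[CH2:9])[O-:5].CC(=O)N(C)[CH:1]=[CH2:7]>>C=CC[N:2]1[CH2:9][C@H:1](N(C)C(C)=O)[CH2:7][O:5]1`. The other is `C=CC[N+:2](=[CH2:9])[O-:5].CN(C)C(=O)[CH:1]=[CH2:7]>>C=CC[N:2]1[CH2:9][C@@H:1](C(=O)N(C)C)[CH2:7][O:5]1`. The partner on the left is the same in both: the dipole `C=CC[N+:2](=[CH2:9])[O-:5]`. Its N2 carries an allyl group, a methylene end C9 and O5. N2 bears a positive formal charge and O5 a negative one. Each alkene has a methylene end C7 and a substituted carbon C1.

The one change sits on C1, an atom that gains a bond. In one member C1 carries the acetyl(methyl)amino group, joined through its nitrogen. In the other C1 carries the dimethylcarbamoyl group, joined through its carbonyl carbon. C9-C1 forms. O5-C7 forms. The product ring holds N2, C9, C1, C7 and O5: five atoms.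

What would that change do? The forecaster reasoned that the carbonyl would make C7 the electron-poor end of its alkene. It reasoned that O5 should attack that C7 in a matched arrangement that would stabilise the transition state. The forecaster expected the lone pair on the nitrogen of the acetyl(methyl)amino group to push electron density onto C7. It reasoned that bonding this electron-rich C7 to O5 would be a mismatch and would remove electronic assistance. The forecaster concluded that the dimethylcarbamoyl member would have the lower barrier. It guessed the size of that gap as well.

Here the level is ωB97M-V/def2-TZVP//B3LYP-D3(BJ)/def2-SVP in the gas phase, energies are told in electronic energy and a barrier is measured from the separated molecules, save where something else is named. Each member's transition state is the exo one; the endo paths are not compared here. On which member comes out below the other: the blind forecast that the dimethylcarbamoyl member would have the lower barrier holds: the barrier in electronic energy above the separated molecules at ωB97M-V/def2-TZVP//B3LYP-D3(BJ)/def2-SVP in the gas phase for the acetyl(methyl)amino member, 17.1 kcal/mol, is higher than that for the dimethylcarbamoyl member, 10.0 kcal/mol. The blind forecast of 3.0 kcal/mol for the gap by which the dimethylcarbamoyl member would lie below the other, both barriers taken in electronic energy above the separated molecules at ωB97M-V/def2-TZVP//B3LYP-D3(BJ)/def2-SVP in the gas phase, came out 4.1 kcal/mol too small. In the calculation, the barrier in electronic energy above the separated molecules at ωB97M-V/def2-TZVP//B3LYP-D3(BJ)/def2-SVP in the gas phase of the acetyl(methyl)amino member lies 7.1 kcal/mol above that of the dimethylcarbamoyl member.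

Now the transition states, one bond at a time. The group stands on C1. The next bond to ask about is C9-C1. C9-C1 at the transition state of the dimethylcarbamoyl member, 2.19 Å, is longer than that bond at the transition state of the acetyl(methyl)amino member, 2.13 Å. I turn to the other forming bond, at the methylene end. O5-C7 at the transition state of the dimethylcarbamoyl member, 2.08 Å, is longer than that bond at the transition state of the acetyl(methyl)amino member, 2.03 Å.

How evenly do the two bonds change? The bond orders are of Wiberg's kind, in the IAO basis, at B3LYP-D3(BJ)/def2-SVP. I take each member alone. C9-C1 and O5-C7 are about equally far along at the transition state of the acetyl(methyl)amino member. O5-C7 and C9-C1 are about equally far along at the transition state of the dimethylcarbamoyl member. Across the pair, the two members are about the same in the mean share of their change in bond order that the two forming bonds have made and the synchronicity, all at the transition state.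

Where does the step end? The reaction energy in electronic energy between the separate, relaxed molecules of the two sides at ωB97M-V/def2-TZVP//B3LYP-D3(BJ)/def2-SVP in the gas phase for the acetyl(methyl)amino member, -29.2 kcal/mol, is higher than that for the dimethylcarbamoyl member, -34.8 kcal/mol.

And the C9-C1 distance at the transition state, next to the barrier?

In this pair the lower barrier in electronic energy above the separated molecules at ωB97M-V/def2-TZVP//B3LYP-D3(BJ)/def2-SVP in the gas phase goes with the longer C9-C1 distance at the transition state.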